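Which bonds change in the step `N#CC[C:3](CC#N)=[S+:1][O-:6].c1coc(C[C:7]#[CH:9])n1>>N#CC[C:3]1(CC#N)[S:1][O:6][C:7](Cc2ncco2)=[CH:9]1`, and how high is its barrier?

Two bonds have to be made, C3-C9 and O6-C7, and none has to be broken outright. C3-S1 drops to a single bond, and C9-C7 passes from the triple bond of the alkyne to the double bond of the product. S1-O6 is a single bond in both drawings, and the formal charges on S1 and O6 are gone from the product.

The molecule `N#CC[C:3](CC#N)=[S+:1][O-:6]` brings a chain of three atoms. C3 carries two cyanomethyl groups and a double bond to S1. S1 carries a positive formal charge and a single bond to O6, and O6 carries a negative formal charge. The two ends of this chain are C3 and O6, and these are the atoms that take up the new bonds. The molecule `[CH:9]#[C:7]Cc1ncco1` brings the triple bond C9-C7. C9 is the terminal carbon and bears the hydrogen. C7 bears a methylene group, which links it to the carbon between the oxygen and the nitrogen of an oxazole ring.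

Each end of the chain meets one end of the triple bond: C3 bonds to C9, and O6 bonds to C7. The product `N#CC[C:3]1(CC#N)[CH:9]=[C:7](Cc2ncco2)[O:6][S:1]1` holds a ring of five atoms, in the order C3, S1, O6, C7, C9, with C9 joined back to C3. In this ring C3 keeps both cyanomethyl groups, C7 bears O6 and the methylene group, and C9 keeps its hydrogen. The cyano groups and the oxazole ring stand unchanged on both sides of the arrow. At the saddle point the reacting atoms form a ring of five atoms. What remains is the height of the barrier for this step.

No structure was relaxed in a solvent: each number there rests on single points at the gas-phase geometries and is set against the gas phase; energies are electronic, at B3LYP-D3(BJ)/def2-SVP, the barrier counted from the complex of the two partners; 0.5 kcal/mol or less counts as about the same. For this step the calculation finds a barrier of 20.4 kcal/mol in the gas phase. For acetonitrile, the conductor-like model raises the barrier by 0.4 kcal/mol; SMD raises it by 0.1 kcal/mol: both count as about the same as in the gas phase. For toluene, the conductor-like model raises the barrier by 0.2 kcal/mol; SMD raises it by 0.1 kcal/mol: both count as about the same as in the gas phase. Between the two solvents in the conductor-like model the barrier differs by 0.2 kcal/mol, which counts as about the same. By charge is meant the IAO charge. The labelled atoms are C3, S1 and O6 of the three-atom chain and C7 and C9 of the triple bond: at them C3-C9 and O6-C7 form, C3-S1 drops to a single bond, and C9-C7 passes from triple to double as drawn. The labelled atoms bear 0.32 e less charge, whatever its sign, at the transition state than at the reactant end of the path. Take 100 steps computed alike whose labelled atoms bear over 0.10 e less charge, signs aside, at the transition state: acetonitrile in the conductor-like model lowers the barrier in 31 of them, leaves it about the same in 35 and raises it in 34; this step is among the 35 with about the same barrier; in SMD acetonitrile leaves this step's barrier about the same.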